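The question is how `Brc1ccc([C:8]2=[CH:5][CH2:2][N:3]=[N:1][CH2:4]2)cc1` gives up dinitrogen, along what kind of path and over what barrier. The six-membered ring runs C8, C5, C2, N3, N1, C4 and back to C8. C8 carries the bromophenyl group and a double bond to C5, which bears one hydrogen. C2 and C4 are methylene carbons, and each is bonded to one nitrogen of the azo unit. The products are the aryl diene `[CH2:2]=[CH:5][C:8](=[CH2:4])c1ccc(Br)cc1` and dinitrogen, `[N:3]#[N:1]`. Two bonds break, C2-N3 and C4-N1. C2-C5 rises to a double bond, and C8-C4 rises to a double bond. C5-C8 drops to a single bond, and N1-N3 rises to a triple bond.

From these structures one would expect a concerted cycloreversion with a single transition state and no intermediate. The forecaster reasoned that the step would be the reverse of a six-electron cycloaddition and run in one stage. The forecaster argued that expelling so stable a small molecule would release a great deal of energy. Such a driving force should place the transition state early. The forecaster thought that the weak carbon-nitrogen bonds and the nitrogen-nitrogen bonding gained at the transition state would make the step fairly easy. The forecaster reasoned that the aryl group on C8 would break the symmetry of the ring. If C2-N3 stretched first, an allylic unit over C2, C5 and C8 would put radical character on the aryl-bearing carbon. The bromoaryl ring could then delocalize it. If C4-N1 stretched first, C8 would sit at the centre of the allylic unit and the aryl group would help less. C2-N3 was therefore expected to run ahead of C4-N1.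

Now the path itself, starting from the reactant end. What follows is electronic energy at B3LYP-D3(BJ)/def2-SVP in the gas phase wherever nothing else is named, with each barrier counted from the minimum at the reactant end of the path. Bond orders are Wiberg bond orders in the IAO basis and charges are IAO charges. The two carbon-nitrogen bonds are the place to look on the climb: 24% into the stretch of the path in which the bonds change, the electronic energy at B3LYP-D3(BJ)/def2-SVP in the gas phase stands at 9.7 kcal/mol above the minimum at the reactant end of the path; C2-N3 is 1.84 Å long (bond order 0.61), C4-N1 is 1.75 Å long (0.67).

Where is the summit of the path? In the calculation, the transition state lies at 28% of the stretch of the path in which the bonds change. On the position of the saddle point, the blind forecast that the transition state would be early holds: judged by how far the bond changes have come, the transition state is early. How high is that summit? The calculation gives a 10.0 kcal/mol barrier in electronic energy above the minimum at the reactant end of the path at B3LYP-D3(BJ)/def2-SVP in the gas phase. Right beside it stands a 12.9 kcal/mol barrier in electronic energy above the minimum at the reactant end of the path at ωB97M-V/def2-TZVP//B3LYP-D3(BJ)/def2-SVP in the gas phase. The blind forecast of 32.0 kcal/mol for the barrier in electronic energy above the minimum at the reactant end of the path at B3LYP-D3(BJ)/def2-SVP in the gas phase came out 22.0 kcal/mol too high.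

Do C2-N3 and C4-N1 change together or one after the other? C2-N3 is half changed at 33% of the stretch of the path in which the bonds change; C4-N1 is half changed at 37% of that stretch. As for the sequence, the blind forecast that C2-N3 would change before C4-N1 along the path stays open: the calculation does not settle it.

The path then runs on toward the products. The same two bonds are the ones to look at there. 97% into the stretch of the path in which the bonds change, the electronic energy at B3LYP-D3(BJ)/def2-SVP in the gas phase stands at 20.4 kcal/mol below the minimum at the reactant end of the path; C2-N3 is 2.52 Å long (bond order 0.05), C4-N1 is 2.49 Å long (0.06). Over its whole length, the blind forecast that the path would run in one stage holds: the path has a single stage.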